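The question is how high the barrier of the step `C/[N:4]=[C:1](\c1cccc(C#N)c1)[N:3]=[N+:2]=[N-:7]>>C[n:4]1[c:1](-c2cccc(C#N)c2)[n:3][n:2][n:7]1` lies and what its transition state looks like.

The forecaster could see the structures, the bonds that change, the level and the medium, and it could see no number of the calculation. The step drawn here, read from left to right, is an azide-tetrazole ring closure.

The structures can be read as follows. In the reactant, C1 carries the aryl ring with its cyano group in the meta position. C1 is joined by a double bond to N4, which bears the methyl group, and by a single bond to N3. From N3 the chain runs on through N2 to N7, with a formal positive charge on N2 and a formal negative charge on N7. The product holds a five-membered ring of one carbon and four nitrogens, and it has no formal charges. The methyl group stays on its nitrogen and the aryl ring stays on the ring carbon. The new bond is N4-N7, and it closes the ring.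

The forecaster reasoned that the chain would have to bend from its linear shape. It reasoned that the right conformation about C1-N3 would have to be reached as well. The forecaster expected the cyano group to raise the barrier slightly, and it reasoned that the methyl group on N4 would offset this. From these costs the forecaster inferred a figure for the barrier. The forecaster reasoned that the product would be considerably more stable than the reactant. It expected N4-N7 to be still long at the transition state, and it assigned that distance a figure of its own. The forecaster judged that the transition state would be central, with partial bond formation and substantial geometric change still to come.

Now to the calculation. The level is ωB97M-V/def2-TZVP//B3LYP-D3(BJ)/def2-SVP in the gas phase and the energies are given in electronic energy, unless something else is named; a barrier is counted from the minimum at the reactant end of the path. The path runs in one stage. Between its two ends the step has a reaction energy in electronic energy between the minima at the two ends of the path at ωB97M-V/def2-TZVP//B3LYP-D3(BJ)/def2-SVP in the gas phase that comes to -23.0 kcal/mol.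

Next comes the climb, and one question ahead of its height is what the surroundings do to it. Going from the gas phase to the SMD (solvation model based on density) continuum model of acetonitrile at B3LYP-D3(BJ)/def2-SVP, in electronic energy, lowers the barrier, counted from the reactant at its lowest located minimum, by 1.2 kcal/mol. Alongside that, going from the gas phase to the SMD (solvation model based on density) continuum model of toluene at B3LYP-D3(BJ)/def2-SVP, in electronic energy, moves the barrier, counted from the reactant at its lowest located minimum, by 0.9 kcal/mol, which counts as about the same. Now the height itself: the barrier in electronic energy above the minimum at the reactant end of the path in the gas phase, always with the saddle point and the minima on both sides as optimised at B3LYP-D3(BJ)/def2-SVP, comes to 13.1 kcal/mol at B3LYP-D3(BJ)/def2-SVP, 11.6 kcal/mol at B3LYP-D3(BJ)/6-31G(d), 14.7 kcal/mol at M06-2X/6-31G(d), 13.6 kcal/mol at PBE0-D3(BJ)/def2-SVP and 13.9 kcal/mol at ωB97M-V/def2-TZVP. The blind forecast of 20.0 kcal/mol for the barrier in electronic energy above the minimum at the reactant end of the path at ωB97M-V/def2-TZVP//B3LYP-D3(BJ)/def2-SVP in the gas phase was 6.1 kcal/mol too high.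

The geometry of the saddle point is the next matter. The path ends with an N4-N7 distance of 1.35 Å at the product end of the path, and the saddle point has an N4-N7 distance of 2.19 Å at the transition state. The forecast of 2.00 Å for N4-N7 was 0.19 Å too short.

The two atoms of the new bond come next. By bond order is meant the Wiberg bond order in the IAO basis, by charge the IAO charge, at B3LYP-D3(BJ)/def2-SVP. The path starts with -0.31 e on N4 at the reactant end of the path, and the saddle point has -0.24 e on N4 at the transition state. Likewise, the path starts with -0.12 e on N7 at the reactant end of the path, and the saddle point has -0.07 e on N7 at the transition state.

What remains is the look of the saddle point as a whole. The new bond appears there with an N4-N7 bond order of 0.32. The ring atoms next to it show a C1-N3 bond order of 1.09 and an N4-C1 bond order of 1.74, and the azide chain shows an N2-N7 bond order of 2.21. Measured against the whole change, N4-N7 stands at 23% of its change in bond order. The blind forecast that the transition state would be central does not hold: this is an early transition state.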